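`C[C:6](C)([O:5]O)[CH2:8][OH:3]`

The ring of four reacting atoms at the saddle point holds C6, O5, C8 and O3, and the step that passes through it is drawn as `C[C:6](C)([O:5]O)[CH2:8][OH:3]>>C[C:6](C)([OH:3])[CH2:8][O:5]O`. The steps of one class all share one pattern of changing bonds between the same elements; in this step two carbon-oxygen bonds form and two carbon-oxygen bonds break; the members are steps that start from one molecule, taken from two public data sets and computed anew. The sorting looks at the changing bonds and at which of them share an atom, at nothing beyond in the molecule; the members hold up to 9 non-hydrogen atoms. The reactant, `C[C:6](C)([CH2:8][OH:3])[O:5]O`, is an open-chain molecule of four carbon atoms and three oxygen atoms. C6 bears no hydrogen: its four neighbours are two methyl groups, the methylene carbon C8 and O5, the inner oxygen of a hydroperoxy group. C8 carries two hydrogens and O3, the oxygen of a primary hydroxyl group. C6 and C8 are directly bonded, and each of the two oxygens O3 and O5 is attached to one of these neighbouring carbons. C6-O5 breaks, parting the hydroperoxy oxygen from the tertiary carbon, and C8-O3 breaks, parting the hydroxyl oxygen from the methylene carbon. C6-O3 forms and C8-O5 forms, joining each of these oxygens to the carbon that held the other one in the reactant. The product, `C[C:6](C)([OH:3])[CH2:8][O:5]O`, is an isomer of the reactant with a tertiary hydroxyl group at C6 and a primary hydroperoxy group at C8. B3LYP-D3(BJ)/def2-SVP, gas phase, for energies, geometries and harmonic frequencies alike; in this class one molecule passes through the saddle point, and both barriers count from the minimum at the reactant end of the path. To the electronic barrier is added the change in zero-point energy, the energy that a molecule's vibrations keep even at absolute zero. -3.4 kcal/mol: that is the correction of this step, whose barrier is 78.6 kcal/mol in electronic energy and 75.2 kcal/mol with zero-point energy. In the 127 steps counted for this class the median correction is -3.4 kcal/mol, four in five from -4.2 kcal/mol to -2.8 kcal/mol; this step's correction lies inside that range. Taking 3.4 kcal/mol off the electronic barrier of each of these steps gave the one with zero-point energy to within 0.8 kcal/mol in at least four cases in five: the margin to keep. Here: 75.2 kcal/mol with the median correction, 75.2 kcal/mol by the calculation: 0.0 kcal/mol apart, inside the margin.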